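Start with what the forecaster had. It could see the structures, the bonds that change, the level and the medium. It could see no number of the calculation. I put the reaction down in the same way: `CC(=O)OC[CH2:7][C:9](=[O:3])[N-:2][O:4][C:1](C)=O>>CC(=O)OC[CH2:7][N:2]=[C:9]=[O:3].C[C:1](=O)[O-:4]`.

The step drawn here, read from left to right, is a Lossen rearrangement of an O-acyl hydroxamate anion to an isocyanate and a carboxylate ion.

I read the left side. N2 carries the negative charge. N2 is bonded to the carbonyl carbon C9 and to O4. O4 leads on to the acetyl carbon C1. C7 is a methylene carbon on C9, and its chain ends in an ester group. I read the right side. C7 now sits on N2. C9 is drawn with double bonds to N2 and to O3. O4 has left with C1 as a carboxylate ion. So one bond forms, C7-N2, and two break, C7-C9 and N2-O4. The ester group at the far end of the chain stays as drawn.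

Now the forecaster's reasoning, before any number. The forecaster pictured a single motion. C7 would slide from C9 onto N2, and N2-O4 would stretch as the acetate left. The forecaster reasoned that a primary saturated carbon offers no π system or lone pair at the bridging position. It argued that this would slow the migration. The forecaster thought the acetate should leave easily. It reasoned that the nitrogen anion would push strongly. The isocyanate should be stable as well. The forecaster concluded with one figure for the barrier from that balance. At the saddle point C7 should sit roughly midway between C9 and N2 as a three-center bridge. C7-N2 would still be long there. N2-O4 should be stretched past its normal length and yet be uncleaved. The forecaster judged the transition state central because bond forming and bond breaking should both be partly advanced.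

Now the height of the climb. What follows is electronic energy at ωB97M-V/def2-TZVP on geometries from B3LYP-D3(BJ)/ma-def2-SVP (with p functions on hydrogen) in a conductor-like polarizable continuum model of water wherever nothing else is named, with each barrier counted from the reactant at its lowest located minimum; the geometries were optimised in that medium too. I take the medium next. Going from the gas phase to a conductor-like polarizable continuum model of water at B3LYP-D3(BJ)/ma-def2-SVP (with p functions on hydrogen), both on the geometries optimised in a conductor-like polarizable continuum model of water, in electronic energy, lowers the barrier, counted from the reactant at its lowest located minimum, by 5.8 kcal/mol. Then I line up the methods on the same saddle point. With the saddle point and the minima on both sides kept as optimised at B3LYP-D3(BJ)/ma-def2-SVP (with p functions on hydrogen), the barrier in electronic energy above the reactant at its lowest located minimum in a conductor-like polarizable continuum model of water comes to 30.3 kcal/mol at B3LYP-D3(BJ)/ma-def2-SVP (with p functions on hydrogen), 27.4 kcal/mol at B3LYP-D3(BJ)/def2-TZVP, 32.1 kcal/mol at PBE0-D3(BJ)/def2-TZVP, 32.7 kcal/mol at ωB97X-D/def2-TZVP and 33.3 kcal/mol at ωB97M-V/def2-TZVP. The blind forecast of 22.0 kcal/mol for the barrier in electronic energy above the reactant at its lowest located minimum at ωB97M-V/def2-TZVP//B3LYP-D3(BJ)/ma-def2-SVP (with p functions on hydrogen) in a conductor-like polarizable continuum model of water came out 11.3 kcal/mol too low.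

I note the overall energy of the step too. The two ends are separated by a reaction energy in electronic energy between the separate, relaxed molecules of the two sides at ωB97M-V/def2-TZVP//B3LYP-D3(BJ)/ma-def2-SVP (with p functions on hydrogen) in a conductor-like polarizable continuum model of water that comes to -24.2 kcal/mol.

On to the geometry, one bond at a time. The saddle point is a true one, with a single imaginary frequency of 549i cm-1. I begin with the forming bond, and I look at its end point: C7-N2 measuring 1.44 Å at the product end of the path. The saddle point itself has C7-N2 measuring 2.03 Å at the transition state. The forecast of 2.10 Å for C7-N2 came out 0.07 Å too long, which counts as a hit.

Next the bond to the leaving oxygen. The path starts with N2-O4 measuring 1.45 Å at the reactant end of the path. The saddle point has N2-O4 measuring 2.19 Å at the transition state. The forecast of 1.90 Å for N2-O4 came out 0.29 Å too short.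

One bond remains. Its path starts with C7-C9 measuring 1.53 Å at the reactant end of the path. The saddle point has C7-C9 measuring 1.75 Å at the transition state.

What does the imaginary mode move? Of the stretching of the three forming and breaking bonds in the imaginary mode, N2-O4 makes up 46%. Of the stretching of the three forming and breaking bonds in the imaginary mode, C7-C9 makes up 28%. Of the stretching of the three forming and breaking bonds in the imaginary mode, C7-N2 makes up 26%.

Now I ask how far each bond has come. By bond order is meant the Wiberg bond order in the IAO basis, by charge the IAO charge, at B3LYP-D3(BJ)/ma-def2-SVP (with p functions on hydrogen). The three changing bonds show C7-N2 with a bond order of 0.32 at the transition state, C7-C9 with a bond order of 0.55 and N2-O4 with a bond order of 0.23. Their neighbours show C9-N2 with a bond order of 1.75, C9-O3 with a bond order of 1.61 and O4-C1 with a bond order of 1.40.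

Charge comes next. On the leaving oxygen I pair -0.28 e on O4 at the reactant end of the path with -0.60 e on O4 at the transition state. On the nitrogen I pair -0.41 e on N2 at the reactant end of the path with -0.30 e on N2 at the transition state.

Then the sequence. The path has a single stage. Along the path N2-O4 changes before C7-N2. Along the path C7-C9 lags behind N2-O4.

Last, the position of the saddle point on the path, bond by bond. C7-N2 has covered 32% of the way to its product bond order at the transition state. C7-C9 has covered 43% of the way to its product bond order. N2-O4 has covered 75% of the way to its product bond order. The three forming and breaking bonds have made 50% of their change in bond order on average. The blind forecast that the transition state would be central holds: this is a central transition state.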